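`COc1cccc([C:9]#[N+:8][CH-:10]/[CH:6]=[CH:3]\[CH3:1])c1`

A: Start with the left-hand structure. C9 carries a phenyl ring with a methoxy group meta to it, and C9 is triple-bonded to N8, which bears a formal positive charge. N8 is joined to C10, which bears a formal negative charge. C10 leads on to the vinyl carbons C6 and C3, and C3 carries the methyl carbon C1, with H1 as one of its three hydrogens.

B: So a charged chain with a methyl group at its far end and an aryl group at its near end. What does the whole step look like?

A: Here it is: `COc1cccc([C:9]#[N+:8][CH-:10]/[CH:6]=[CH:3]\[CH3:1])c1>>COc1cccc(/[CH:9]=[N:8]/[CH:10]=[CH:6]\[CH:3]=[CH2:1])c1`

B: Which bonds must change?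

A: H1-C9 forms and H1-C1 breaks. On the right, C9 bears the former H1 and the same aryl ring, and it is double-bonded to N8. The formal charges are gone.

B: And along the chain?

A: C1-C3 rises to a double bond, C6-C10 gains double-bond character, and C3-C6 drops to a single bond. C1 ends up as a methylene end.

The step drawn here, read from left to right, is a [1,6] shift of hydrogen from a methyl group, cis to the dipole on the far carbon of the vinyl group, to the nitrile carbon of a C-vinyl nitrile ylide, giving a 2-azatriene.

B: Where do the structures of the path come from?

A: The saddle point and the minima on both sides were optimised at B3LYP-D3(BJ)/def2-SVP in the gas phase. Every other level is a single point on those optimised structures.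

B: Then two questions stand open. How high is the barrier at each level, and how far does the number differ from one level to the next?

A: Energies are given in electronic energy at B3LYP-D3(BJ)/def2-SVP in the gas phase and a barrier is counted from the reactant at its lowest located minimum, unless something else is named. The calculation finds a barrier of 11.5 kcal/mol above the reactant at its lowest located minimum, in electronic energy at B3LYP-D3(BJ)/def2-SVP in the gas phase.

B: Now the single points. What comes out at the next level?

A: The step there has a barrier of 14.5 kcal/mol above the reactant at its lowest located minimum, in electronic energy at B3LYP/6-31G(d)//B3LYP-D3(BJ)/def2-SVP in the gas phase.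

B: And with the triple-zeta basis set?

A: That single point yields a barrier of 12.9 kcal/mol above the reactant at its lowest located minimum, in electronic energy at B3LYP-D3(BJ)/def2-TZVP//B3LYP-D3(BJ)/def2-SVP in the gas phase.

B: Then another functional on that same basis set.

A: Here the step has a barrier of 11.1 kcal/mol above the reactant at its lowest located minimum, in electronic energy at PBE0-D3(BJ)/def2-TZVP//B3LYP-D3(BJ)/def2-SVP in the gas phase.

B: Now the reaction energies, in the same sequence of levels.

A: The optimised structures give a reaction energy that comes to -27.0 kcal/mol between the reactant and the product, each at its lowest located minimum, in electronic energy at B3LYP-D3(BJ)/def2-SVP in the gas phase. Next stands a reaction energy that comes to -27.7 kcal/mol between the reactant and the product, each at its lowest located minimum, in electronic energy at B3LYP/6-31G(d)//B3LYP-D3(BJ)/def2-SVP in the gas phase. Then comes a reaction energy that comes to -27.7 kcal/mol between the reactant and the product, each at its lowest located minimum, in electronic energy at B3LYP-D3(BJ)/def2-TZVP//B3LYP-D3(BJ)/def2-SVP in the gas phase. The last entry is a reaction energy that comes to -27.6 kcal/mol between the reactant and the product, each at its lowest located minimum, in electronic energy at PBE0-D3(BJ)/def2-TZVP//B3LYP-D3(BJ)/def2-SVP in the gas phase.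

B: Back to the barrier. How far does each single point differ from the level of the optimisation?

A: Set against B3LYP-D3(BJ)/def2-SVP, B3LYP/6-31G(d)//B3LYP-D3(BJ)/def2-SVP raises the barrier, counted from the reactant at its lowest located minimum, by 3.0 kcal/mol; both barriers are in electronic energy in the gas phase.

B: The triple-zeta basis set?

A: Set against B3LYP-D3(BJ)/def2-SVP, B3LYP-D3(BJ)/def2-TZVP//B3LYP-D3(BJ)/def2-SVP raises the barrier, counted from the reactant at its lowest located minimum, by 1.4 kcal/mol; both barriers are in electronic energy in the gas phase.

B: And the other functional?

A: Set against B3LYP-D3(BJ)/def2-SVP, PBE0-D3(BJ)/def2-TZVP//B3LYP-D3(BJ)/def2-SVP moves the barrier, counted from the reactant at its lowest located minimum, by 0.4 kcal/mol: the two values count as about the same; both barriers are in electronic energy in the gas phase.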